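Start with what the forecaster had. It saw the structures, the bonds that change, the level and the medium. It saw no number from the calculation. I begin from the same place and read the drawing. The step as drawn: `CC(C)O[C:4]1=[C:7](Cl)[C@H:1]2CC[C@@H:5]1[C:9]2=[O:2]>>CC(C)O[C:4]1=[CH:5]CC[CH:1]=[C:7]1Cl.[C-:9]#[O+:2]`. As drawn, from left to right, this step is a cheletropic loss of carbon monoxide from a cyclic ketone to a diene.

Now the atoms. C9 is the carbonyl carbon, and it carries O2. C9 spans the bridgeheads C1 and C5. The reactant holds a six-membered ring bridged by one carbon. C4 and C7 share the double bond. C4 bears the isopropoxy group. C7 bears the chlorine. So C5 sits next to the oxygen-bearing carbon, and C1 sits next to the chlorine-bearing carbon.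

Next, the ledger of bonds. C1-C9 breaks. C5-C9 breaks. C9 leaves with O2 as carbon monoxide. C9-O2 rises to a triple bond. C1-C7 rises to a double bond. C4-C5 rises to a double bond. C7-C4 drops to a single bond. The product ring has six atoms. I commit to that.

What would somebody make of this from the drawing alone? The forecaster reasoned that losing the bridge should pay off in a conjugated diene and a very stable small molecule. It expected the barrier to sit below the cost of a simple carbon-carbon homolysis. The forecaster assumed one concerted event for both bonds. The forecaster reasoned that the ether oxygen should help C5 by donation as positive character develops there, but that premise is probably mistaken: donation through the C7-C4 double bond would stabilise positive character at C1 instead. On that doubtful premise, the forecaster expected less such help at C1. The forecaster concluded that C5-C9 should be the longer bond at the transition state. The forecaster pictured a diene only partly formed at that point, and it judged that the transition state should be central.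

Now I turn to the calculation. Geometry comes first. The optimised reactant has C1-C9 measuring 1.54 Å at the reactant end of the path and C5-C9 measuring 1.54 Å. I move on to the saddle point. There the calculation finds C1-C9 measuring 2.08 Å at the transition state. The forecast of 2.05 Å for C1-C9 was 0.03 Å too short, which counts as a hit. The other bond to C9 shows C5-C9 measuring 2.06 Å. The forecast of 2.22 Å for C5-C9 was 0.16 Å too long.

Energy next. Barriers are counted from the minimum at the reactant end of the path; unless something else is named they are given in electronic energy, in the gas phase, at B3LYP-D3(BJ)/def2-SVP. Between the two ends, the calculation places a reaction energy of 5.7 kcal/mol in electronic energy between the minima at the two ends of the path at B3LYP-D3(BJ)/def2-SVP in the gas phase. For the climb it gives a barrier of 34.0 kcal/mol in electronic energy above the minimum at the reactant end of the path at B3LYP-D3(BJ)/def2-SVP in the gas phase. The blind forecast of 27.0 kcal/mol for the barrier in electronic energy above the minimum at the reactant end of the path at B3LYP-D3(BJ)/def2-SVP in the gas phase was 7.0 kcal/mol too low.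

That leaves the electrons. By bond order is meant the Wiberg bond order in the IAO basis, by charge the IAO charge. The saddle point carries a C1-C9 bond order of 0.41 at the transition state and a C5-C9 bond order of 0.42. Inside the ring the structure has a C1-C7 bond order of 1.36, a C4-C5 bond order of 1.30 and a C7-C4 bond order of 1.29. The departing pair, C9 and O2, shows a C9-O2 bond order of 2.19. On the departing carbon I set two values side by side: a charge of 0.40 e on C9 at the reactant end of the path and a charge of 0.17 e on C9 at the transition state.

How does the path run? The path runs in one stage, and along the path C1-C9 and C5-C9 change together. How far have the two bonds come? C1-C9 has covered 56% of the way to its product bond order at the transition state, and C5-C9 has covered 54% of the way to its product bond order. At the transition state, C1-C9 and C5-C9 are about equally far along. The two breaking bonds have made 55% of their change in bond order on average at the transition state. As to where the saddle point sits on the path, the blind forecast that the transition state would be central holds: the transition state is central.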